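The forecaster could see the structures, and it could see which bonds change; it could see no number of the calculation. The step as drawn is `C=C(OCC)/[CH:2]=[CH:4]\[CH:1]=[CH:7]/[CH3:6]>>C=C(OCC)[CH2:2]/[CH:4]=[CH:1]\[CH:7]=[CH2:6]`.

As drawn, from left to right, this step is a [1,5]-sigmatropic hydrogen shift.

What do the structures themselves say? H6 sits on C6, the terminal methyl carbon, in the reactant and on C2 in the product. The five carbons form an open chain in the order C2, C4, C1, C7, C6. C2 bears the enol ether carbon, which holds the ethoxy group and a terminal methylene. H6-C2 forms and H6-C6 breaks. C6-C7 rises to a double bond, C1-C4 rises to a double bond, C7-C1 drops to a single bond and C4-C2 drops to a single bond.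

How high should the barrier be? The forecaster reasoned that the cis geometry placed the two ends of the chain on the same side and that the hydrogen could bridge them in one concerted passage. The forecaster judged the terminal methyl carbon the cheapest site for breaking the carbon-hydrogen bond. The forecaster supposed that donation from the ether oxygen should stabilise the developing allylic character (probably a mistake, since the oxygen is cross-conjugated with the chain and donates mainly to the enol ether's terminal methylene) and so should lower the barrier against a cis-diene lacking the substituent. The forecaster reasoned that the free energy barrier would stay close to the enthalpy barrier because the reaction was intramolecular. From these thoughts the forecaster inferred a figure for the barrier.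

What should the saddle point look like? The forecaster reasoned that conjugation between the enol ether and the diene stabilised the reactant more than the product. The step should be somewhat uphill. The forecaster concluded that the transition state would be central and that the forming bond to C2 would be shorter than the breaking bond to C6.

How high is the climb in the calculation? What follows is free energy (harmonic, 1 M) at ωB97M-V/def2-TZVP on geometries from B3LYP-D3(BJ)/def2-SVP in the gas phase, with each barrier counted from the reactant at its lowest located minimum, wherever nothing else is named. For this hydrogen shift, the barrier in free energy (harmonic, 1 M) above the reactant at its lowest located minimum in the gas phase, always with the saddle point and the minima on both sides as optimised at B3LYP-D3(BJ)/def2-SVP, comes to 38.5 kcal/mol at B3LYP-D3(BJ)/def2-SVP, 43.0 kcal/mol at B3LYP/6-31G(d), 39.5 kcal/mol at B3LYP-D3(BJ)/6-31G(d), 39.8 kcal/mol at ωB97X-D/def2-TZVP and 39.5 kcal/mol at ωB97M-V/def2-TZVP. The blind forecast of 37.0 kcal/mol for the barrier in free energy (harmonic, 1 M) above the reactant at its lowest located minimum at ωB97M-V/def2-TZVP//B3LYP-D3(BJ)/def2-SVP in the gas phase was 2.5 kcal/mol too low.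

How far have the bonds to the migrating hydrogen come at the saddle point? By bond order is meant the Wiberg bond order in the IAO basis, by charge the IAO charge, at B3LYP-D3(BJ)/def2-SVP. The calculation has a bond order of 0.47 for H6-C6 at the transition state and a bond order of 0.43 for H6-C2. H6-C6 stands at 51% of its change in bond order, and H6-C2 stands at 47% of its change in bond order. On average the two forming and breaking bonds stand at 49% of their change in bond order, and the structure carries a synchronicity of 0.96 at the transition state. The blind forecast that the transition state would be central holds: this is a central transition state.

What of the course of the path? The path has a single stage, and along the path H6-C6 and H6-C2 change together. At the transition state, H6-C6 and H6-C2 are about equally far along.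

And the carbon chain? Its bonds come out with a bond order of 1.42 for C6-C7 at the transition state and a bond order of 1.51 for C1-C4. The remaining pair carries a bond order of 1.41 for C7-C1 and a bond order of 1.31 for C4-C2.

How long are the two bonds to H6? The path opens with H6-C6 at 1.10 Å at the reactant end of the path. The optimised saddle structure has H6-C6 at 1.43 Å at the transition state. The forecast of 1.50 Å for H6-C6 was 0.07 Å too long, which counts as a hit.

On the receiving side, the path closes with H6-C2 at 1.10 Å at the product end of the path. The computed saddle structure has H6-C2 at 1.46 Å at the transition state. The forecast of 1.42 Å for H6-C2 was 0.04 Å too short, which counts as a hit.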